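`[CH:6]#[N+:3][O-:4].C1C[C:5](=[O:1])C1>>C1C[C:5]2(C1)[O:4][N:3]=[CH:6][O:1]2`

`Cl[C:6]#[N+:3][O-:4].C1C[C:5](=[O:1])C1>>Cl[C:6]1=[N:3][O:4][C:5]2(CCC2)[O:1]1`

Read from left to right, both reactions drawn here are of one class: each is a 1,3-dipolar cycloaddition of a nitrile oxide to a carbonyl group.

The single change between the two: C6 of the nitrile oxide carries a hydrogen in the hydrogen member and a chlorine in the chloro member. Nothing else differs. C6 is itself a reacting atom and takes on a new bond, so the changed group sits directly on a bond-forming carbon. In both nitrile oxides, C6 is triple-bonded to N3 and N3 is bonded to O4, with a positive charge on N3 and a negative charge on O4. The partner in both members is cyclobutanone, a four-membered carbon ring with C5 as its carbonyl carbon, double-bonded to O1. In both reactions, C6-O1 forms and O4-C5 forms. O1-C5 drops to a single bond, and C6-N3 goes from triple to double as drawn. No bond breaks. Each product is a spiro compound: a five-membered ring of C6, N3, O4, C5 and O1 shares C5 with the four-membered ring, and C6 keeps its hydrogen or chlorine.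

A barrier means, for both members, the height above the separated molecules; no lower barrier is named where the two lie within 1.0 kcal/mol; electronic energy and the gas phase apply to every barrier here; each structure is the one optimised at B3LYP-D3(BJ)/def2-SVP, whatever the level of its energy.

The barriers at M06-2X/def2-TZVP are 19.1 kcal/mol for the hydrogen member and 14.0 kcal/mol for the chloro member; the gap is 5.1 kcal/mol, and the lower barrier is the chloro member's.

At ωB97M-V/def2-TZVP, the hydrogen member has a barrier of 16.4 kcal/mol and the chloro member one of 10.5 kcal/mol; between the two lies a gap of 5.9 kcal/mol, the chloro member being the lower.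

Between M06-2X/def2-TZVP and ωB97M-V/def2-TZVP the two barriers move by -2.7 kcal/mol (the hydrogen member) and -3.5 kcal/mol (the chloro member); the gap, the chloro member's barrier less the hydrogen member's, goes from -5.1 kcal/mol to -5.9 kcal/mol: a move of 0.8 kcal/mol.

Across 41 counted pairs of 41 reactions in this class, a single barrier moves by a median of 3.0 kcal/mol, the gap of a pair by a median of 0.7 kcal/mol, signs left aside; eight of ten gaps stay within 0.8 kcal/mol; where the gap is called at M06-2X/def2-TZVP, in 33 pairs, the order holds at ωB97M-V/def2-TZVP in 33, turns in none and is too close to call in none; this pair is one of those counted.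

Where a further pair of the class comes in, the gap at ωB97M-V/def2-TZVP is usually found within 0.8 kcal/mol of the gap at M06-2X/def2-TZVP; against a gap's 0.7 kcal/mol, a barrier's own median move is 3.0 kcal/mol: twice as much or more; none of these numbers says how accurate either level is.

For this pair the gap's move is 0.8 kcal/mol: within the 0.8 kcal/mol that covers eight cases of ten; the pair's order holds: the chloro member has the lower barrier at M06-2X/def2-TZVP and at ωB97M-V/def2-TZVP.

How often such an estimate holds was counted on some computed cases of the class; for further cases it may hold less often.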